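`C[C:3]1=[CH:4][NH:9][C:5](=O)C1`

How far apart do two kinds of calculation put the barrier of this step, and what do I allow for on a next step of its class?

The bond to be made is C3-C5 and the bond to be broken is N9-C5, in the step `C[C:3]1=[CH:4][NH:9][C:5](=O)C1>>[H]/[N:9]=[CH:4]/[C@@:3]1(C)C[C:5]1=O`. By its class are meant the steps of two public data sets, computed anew, that share its pattern of bonds formed, broken and changed in order between the same elements.

Let us go round the reactant. It is a five-membered cyclic amide, and its ring runs through C3, C4, N9, C5 and an unlabelled methylene carbon that closes back onto C3. C3 bears a methyl group and is joined to C4 by a double bond. C4 bears one hydrogen and is bonded to N9. N9 is the amide nitrogen: it bears one hydrogen and is bonded to C5. C5 bears the carbonyl oxygen and is bonded to the methylene carbon. C3 and C5 have no bond between them in the reactant, and the methylene carbon stands between them.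

One bond forms in this step, one breaks, and two more change in order. N9-C5 is lost, which opens the five-membered ring at the amide link. C3-C5 forms across the methylene carbon. C4-N9 rises to a double bond, and C3-C4 drops to a single bond. At the saddle point the reacting atoms C3, C4, N9 and C5 form a ring of four atoms.

The product is a cyclopropanone, and the new ring has three atoms: C3, C5 and the methylene carbon. C3 now bears four carbon neighbours and is a stereocentre as drawn, and one of those neighbours is the imine carbon C4, with N9 as an imine nitrogen that keeps its hydrogen.

Gas phase, electronic energies, barriers from the minimum at the reactant end of the path; the geometries come from B3LYP-D3(BJ)/def2-SVP.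

-0.1 kcal/mol: by so much this step's barrier moves from B3LYP/def2-SVP, 72.7 kcal/mol, to B3LYP-D3(BJ)/def2-SVP, 72.6 kcal/mol.

Eight of ten of the 196 steps of its class computed alike show a move between -1.3 kcal/mol and +0.7 kcal/mol, with a median of -0.1 kcal/mol: this step lies inside that span.

Between B3LYP/def2-SVP and B3LYP-D3(BJ)/def2-SVP the class's median move is small, -0.1 kcal/mol: on a next step of this class computed alike it is the allowance that counts: 1.2 kcal/mol around the barrier at B3LYP/def2-SVP with the median added, as in eight of ten or more of these steps.

For this step the sum is 72.6 kcal/mol and the barrier at B3LYP-D3(BJ)/def2-SVP 72.6 kcal/mol: 0.0 kcal/mol apart, within the allowance; with nothing added the two barriers lie 0.1 kcal/mol apart; this step is itself among the 196 steps counted.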